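Put two drawings on the board: `C1=N[C@H:11]2C[C@H:10]2[O:6]1>>C1=N[CH2:11]C[C-:10]=[O+:6]1`, then `N#[C:7][NH:3]C/[C:2](N)=[CH:12]/N>>N#[C:7][CH:12](N)[C:2]1(N)C[NH:3]1`. Call them the first reaction and the second reaction, in the order of the drawings. They share no molecule, and you will read each one atom by atom.

Start with the first reaction. What goes in is `C1=N[C@H:11]2C[C@H:10]2[O:6]1`, one neutral molecule made of two fused rings. One ring has five members: a carbon that bears one hydrogen, doubly bonded to a nitrogen, then two carbons, then an oxygen that closes back to the starting carbon. The other ring is a cyclopropane, and it shares one edge with the five-membered ring. The two carbons of the shared edge are C11, which is bonded to the nitrogen, and C10, which is bonded to the oxygen O6 and carries the hydrogen H10. The third carbon of the small ring is a methylene group. Count the bonds to hydrogen off the drawing: one on the carbon between nitrogen and oxygen, one on C11, two on the methylene group and one on C10, five in all.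

Which bonds change? Two bonds break and one forms. C10-C11 breaks, which opens the cyclopropane along the fused edge. C10-H10 breaks and C11-H10 forms: the hydrogen passes from one carbon to the carbon next to it. C10-O6 rises to a double bond. At the saddle point three of the four named atoms form a ring, and a bond that changes lies outside it.

What comes out is `C1=N[CH2:11]C[C-:10]=[O+:6]1`. The two rings have become one ring of six members. C11 is now a methylene group that holds the former H10 beside the hydrogen it already had. C10 bears no hydrogen, carries a formal negative charge and is drawn doubly bonded to O6, which carries a formal positive charge. The carbon-nitrogen double bond stands untouched on both sides of the arrow.

Each barrier is counted from the minimum at the reactant end of the path; all stand at ωB97M-V/def2-TZVP on geometries from B3LYP-D3(BJ)/def2-SVP in the gas phase. A frequency calculation at B3LYP-D3(BJ)/def2-SVP gives the zero-point and thermal terms; the temperature is 298.15 K. From electronic energy to free energy, the first reaction's barrier in kcal/mol reads 61.7 (electronic energy), 58.4 (zero-point energy added), 58.3 (enthalpy), 58.4 (free energy, harmonic, 1 atm), 58.4 (free energy, low modes after Grimme, 1 M).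

Now the second reaction. What goes in is `N#[C:7][NH:3]C/[C:2](N)=[CH:12]/N`, an open chain. At one end sits a cyano group, whose carbon is C7, bonded to the nitrogen N3. N3 bears one hydrogen and is joined through a methylene group to C2. C2 carries an amino group and is doubly bonded to C12, and C12 carries one hydrogen and an amino group of its own. Count the bonds to hydrogen again: one on N3, two on the methylene group, two on each amino group and one on C12, eight in all.

Here two bonds form and one breaks. N3-C7 breaks, which frees the cyano group from its nitrogen. C12-C7 forms, and the cyano group is now attached to carbon. N3-C2 forms and closes a ring. C2-C12 drops to a single bond. At the saddle point the reacting atoms form a ring of four atoms. Every hydrogen stays on the atom that held it in the starting chain.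

What comes out is `N#[C:7][CH:12](N)[C:2]1(N)C[NH:3]1`. It has a ring of three members where the chain had none. The ring is made of C2, the methylene carbon and N3. C2 keeps its amino group, and outside the ring it holds C12, which now bears a hydrogen, an amino group and the cyano group. You see no formal charge on either side of the arrow.

The barrier of the second reaction, kind by kind, in kcal/mol: 58.2 (electronic energy), 57.5 (with zero-point energy), 56.4 (enthalpy), 59.3 (free energy, harmonic, 1 atm), 58.8 (free energy, low modes after Grimme, 1 M). From 1 atm to 1 M neither free-energy barrier moves: in each reaction one species becomes one saddle point. What is left of the last step once the standard state is set aside, 0.0 in the first reaction and -0.5 kcal/mol in the second, is the low modes' treatment after Grimme.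

Set the two drawings next to each other, and in the first reaction a hydrogen is among the atoms whose bonds form or break, in the second reaction none is; both start from one molecule and end as one. You can read further likenesses and contrasts off the board. Each reaction moves one group from one atom to another within the molecule: a hydrogen in the first reaction, a cyano group in the second reaction. A three-membered ring is opened in the first reaction and made in the second reaction. The first reaction starts with two rings, holds an oxygen and ends with formal charges; the second reaction starts as a chain, holds nitrogen as its sole heteroatom and stays free of formal charges.

With the ring-opening hydrogen shift beside the cyano shift, the calculation finds that in electronic energy the first reaction's barrier is the higher by 3.5 kcal/mol; in free energy (low modes after Grimme, 1 M) the two lie within 1.0 kcal/mol of each other: the gap has closed to within that mark. For the hydrogen that leaves C10 for C11, -3.3 kcal/mol is the first reaction's zero-point step; the 830 reactions from one molecule, where a hydrogen goes from carbon to carbon, have a median of -3.7, with the first tenth at -5.2 and the last at -2.7 kcal/mol: it lies between the two tenths. Turning to the cyano group that goes from N3 to C12, among the 2,894 reactions from one molecule with no hydrogen among the atoms whose bonds form or break, whose changing bonds close a ring of four, the zero-point step has a median of -1.9 and its first and last tenth at -3.3 and -0.8 kcal/mol: the second reaction's, -0.7 kcal/mol, lies above the last. Place the hydrogen shift and the cyano shift in one line, and zero-point energy shifts the first reaction's barrier by -3.3 and the second reaction's by -0.7 kcal/mol; 2.6 kcal/mol lies between the two steps, and the lower one is the first reaction's. Recall the bonds to hydrogen that you counted off the drawings: the first reaction has five modes above 2,500 cm-1 in the reactant and four at the saddle point; the second has eight and eight; in both the first count equals the number of bonds to hydrogen atoms. Keeping an eye on C10-H10, the bond to hydrogen that breaks, you find that of the two zero-point steps the modes above 2,500 cm-1 give -4.7 in the first reaction and -0.9 kcal/mol in the second, 3.8 kcal/mol apart, the lower in the first reaction; all other modes together give +1.4 in the first and +0.2 kcal/mol in the second. Looking beyond our two drawings, the zero-point step is the lower where a hydrogen is among the atoms whose bonds form or break, as in 79 of 100 pairs of this kind. The modes above 2,500 cm-1 are the stretches of the bonds to hydrogen; in the first reaction the hydrogen whose bond breaks has no such stretch at the saddle point, and that stretch's zero-point energy comes off the barrier.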